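You asked: how high is the barrier when this ketene meets this aldehyde, and which of the several possible numbers is the barrier?

Start with the drawings. In the ketene `C[C:6](Cl)=[C:4]=O`, C6 carries a methyl group and a chlorine, and a double bond joins it to C4, which carries the oxygen. In the aldehyde `[O:3]=[CH:9]C(F)F`, C9 carries a difluoromethyl group and a double bond to O3. The product `C[C@@:6]1(Cl)[C:4](=O)[O:3][C@@H:9]1C(F)F` is a four-membered ring with an ester group in it. C6-C9 forms and C4-O3 forms, while C6-C4 drops to a single bond and C9-O3 drops to a single bond.

The forecaster reasoned that the chlorine on C6 would make C4 a readier target for O3. It reasoned that the difluoromethyl group would make C9 a better target and would also weaken O3 as a donor. It judged that these effects would roughly offset. It argued that no solvent and no catalyst would be there to steady a zwitterion-like transition state. For the overall energy, the forecaster reasoned that two pi bonds would be traded for two sigma bonds. It expected the four-membered ring to eat up a large share of that gain. The high energy of the ketene should still leave the reaction clearly exothermic.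

Before any energy appears, the convention: what follows is electronic energy at ωB97M-V/def2-TZVP on geometries from B3LYP-D3(BJ)/def2-SVP in the gas phase wherever nothing else is named, with each barrier counted from the separated molecules. For the saddle point of this step, the calculation gives a barrier of 27.5 kcal/mol in electronic energy above the separated molecules at ωB97M-V/def2-TZVP//B3LYP-D3(BJ)/def2-SVP in the gas phase. The blind forecast of 24.0 kcal/mol for the barrier in electronic energy above the separated molecules at ωB97M-V/def2-TZVP//B3LYP-D3(BJ)/def2-SVP in the gas phase lies 3.5 kcal/mol under the calculated value. Over the whole reaction, the calculation finds a -42.6 kcal/mol reaction energy in electronic energy between the separate, relaxed molecules of the two sides at ωB97M-V/def2-TZVP//B3LYP-D3(BJ)/def2-SVP in the gas phase. The blind forecast of -20.0 kcal/mol for the reaction energy in electronic energy between the separate, relaxed molecules of the two sides at ωB97M-V/def2-TZVP//B3LYP-D3(BJ)/def2-SVP in the gas phase lies 22.6 kcal/mol over the calculated value.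

Now back to your second question. Every further number belongs to that same saddle point and names its own kind of energy. Zero-point energy is the vibrational energy a molecule keeps even at absolute zero. With it, the climb comes out as a barrier of 28.3 kcal/mol in electronic energy with zero-point energy above the separated molecules at ωB97M-V/def2-TZVP//B3LYP-D3(BJ)/def2-SVP in the gas phase. Enthalpy is the next kind, and here going from electronic energy to enthalpy at B3LYP-D3(BJ)/def2-SVP in the gas phase moves the barrier, counted from the separated molecules, by 0.3 kcal/mol, which counts as about the same. Next comes free energy, where the saddle point stands at a barrier of 40.3 kcal/mol in free energy (harmonic, 1 atm) above the separated molecules at ωB97M-V/def2-TZVP//B3LYP-D3(BJ)/def2-SVP in the gas phase. The treatment of the low modes is a further choice, and it brings a barrier of 41.5 kcal/mol in free energy (low modes after Grimme, 1 atm) above the separated molecules at ωB97M-V/def2-TZVP//B3LYP-D3(BJ)/def2-SVP in the gas phase. The standard state is the last choice. Taken alone, it brings a barrier of 38.4 kcal/mol in free energy (harmonic, 1 M) above the separated molecules at ωB97M-V/def2-TZVP//B3LYP-D3(BJ)/def2-SVP in the gas phase. With both choices made, the saddle point stands at a barrier of 39.6 kcal/mol in free energy (low modes after Grimme, 1 M) above the separated molecules at ωB97M-V/def2-TZVP//B3LYP-D3(BJ)/def2-SVP in the gas phase.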